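`CC(C)[C@@H:1]([C:5]#[C:7]C)[O:3][S:9]C`

C1 bears an isopropyl group and a hydrogen, and it is joined both to O3 and to the alkyne carbon C5. C7, the far end of the triple bond, carries a methyl group. O3 links C1 to S9, and S9 carries a methyl group of its own.

The step as drawn is `CC(C)[C@@H:1]([C:5]#[C:7]C)[O:3][S:9]C>>CC(C)[CH:1]=[C:5]=[C:7](C)[S@:9](C)=[O:3]`. The step drawn here, read from left to right, is a [2,3]-sigmatropic rearrangement of a propargylic sulfenate to an allenyl sulfoxide.

Which bonds change? C7-S9 forms and C1-O3 breaks. In the drawing, C5-C1 rises to a double bond, O3-S9 rises to a double bond, and C7-C5 falls from a triple to a double bond. At the transition state the reacting atoms C1, O3, S9, C7 and C5 make a ring of five atoms.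

What should one expect from these structures? The forecaster reasoned that the isopropyl group would stabilize positive character at C1 as its bond to oxygen loosened. It thought that soft, polarizable sulfur and a strengthening oxygen-sulfur bond would stabilize the cyclic transition state well. It concluded that these effects should keep the barrier down. The forecaster argued that a strong sulfinyl bond and a carbon-sulfur bond should outweigh the weak sulfur-oxygen single bond and the carbon-oxygen bond. It expected the change from alkyne to allene to cost something, and it expected the step to be clearly downhill all the same.

How high is the climb? For the energies that come next, unless something else is named, barriers are counted from the reactant at its lowest located minimum and given in electronic energy, in the gas phase, at ωB97M-V/def2-TZVP//B3LYP-D3(BJ)/def2-SVP. The calculation finds a barrier of 23.4 kcal/mol at ωB97M-V/def2-TZVP//B3LYP-D3(BJ)/def2-SVP in the gas phase, in electronic energy, above the reactant at its lowest located minimum. On the height of the climb, the blind forecast of 17.0 kcal/mol for the barrier in electronic energy above the reactant at its lowest located minimum at ωB97M-V/def2-TZVP//B3LYP-D3(BJ)/def2-SVP in the gas phase lies 6.4 kcal/mol under the calculated value.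

From where else can the count start? The path begins at a minimum of its own, and from that point the calculation has a barrier of 21.4 kcal/mol at ωB97M-V/def2-TZVP//B3LYP-D3(BJ)/def2-SVP in the gas phase, in electronic energy, above the minimum at the reactant end of the path.

How far does the number move with the level of theory? Keeping the structures of the saddle point and of the minima on both sides as B3LYP-D3(BJ)/def2-SVP gave them, the barrier in electronic energy above the reactant at its lowest located minimum in the gas phase is 21.1 kcal/mol at B3LYP-D3(BJ)/def2-SVP, 28.2 kcal/mol at M06-2X/6-311+G(d,p), 17.2 kcal/mol at PBE0-D3(BJ)/def2-TZVP, 26.2 kcal/mol at ωB97X-D/6-311+G(d,p) and 23.4 kcal/mol at ωB97M-V/def2-TZVP. Taken singly, set against B3LYP-D3(BJ)/def2-SVP, M06-2X/6-311+G(d,p)//B3LYP-D3(BJ)/def2-SVP raises the barrier, counted from the reactant at its lowest located minimum, by 7.1 kcal/mol; both barriers are in electronic energy in the gas phase. Next, set against B3LYP-D3(BJ)/def2-SVP, ωB97X-D/6-311+G(d,p)//B3LYP-D3(BJ)/def2-SVP raises the barrier, counted from the reactant at its lowest located minimum, by 5.1 kcal/mol; both barriers are in electronic energy in the gas phase. Finally, set against B3LYP-D3(BJ)/def2-SVP, PBE0-D3(BJ)/def2-TZVP//B3LYP-D3(BJ)/def2-SVP lowers the barrier, counted from the reactant at its lowest located minimum, by 3.9 kcal/mol; both barriers are in electronic energy in the gas phase.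

What does a surrounding continuum do? At B3LYP-D3(BJ)/def2-SVP, in electronic energy, a conductor-like polarizable continuum model of acetonitrile in place of the gas phase moves the barrier, counted from the reactant at its lowest located minimum, by 0.6 kcal/mol: the two values count as about the same, and at B3LYP-D3(BJ)/def2-SVP, in electronic energy, the SMD (solvation model based on density) continuum model of acetonitrile in place of the gas phase moves the barrier, counted from the reactant at its lowest located minimum, by 0.4 kcal/mol: the two values count as about the same. Then, at B3LYP-D3(BJ)/def2-SVP, in electronic energy, a conductor-like polarizable continuum model of toluene in place of the gas phase moves the barrier, counted from the reactant at its lowest located minimum, by 0.3 kcal/mol: the two values count as about the same, and at B3LYP-D3(BJ)/def2-SVP, in electronic energy, the SMD (solvation model based on density) continuum model of toluene in place of the gas phase moves the barrier, counted from the reactant at its lowest located minimum, by 0.0 kcal/mol: the two values count as about the same.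

Where does the step lead? The step ends with a reaction energy of 0.5 kcal/mol at ωB97M-V/def2-TZVP//B3LYP-D3(BJ)/def2-SVP in the gas phase, in electronic energy, between the reactant and the product, each at its lowest located minimum. The blind forecast of -15.0 kcal/mol for the reaction energy in electronic energy between the reactant and the product, each at its lowest located minimum at ωB97M-V/def2-TZVP//B3LYP-D3(BJ)/def2-SVP in the gas phase lies 15.5 kcal/mol under the calculated value. The path has a reaction energy of -1.4 kcal/mol at ωB97M-V/def2-TZVP//B3LYP-D3(BJ)/def2-SVP in the gas phase, in electronic energy, between the minima at the two ends of the path. The same path has a reaction energy of 6.5 kcal/mol at B3LYP-D3(BJ)/def2-SVP in the gas phase, in electronic energy, between the minima at the two ends of the path.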